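`CC/[C:2](C)=[S+:1]/[O-:8].COC(=O)[CH:3]=[CH2:7]`

The ring in which the bonds change holds five reacting atoms at the saddle point, S1, C2, C3, C7 and O8, and they come from two molecules: `CC/[C:2](C)=[S+:1]/[O-:8].COC(=O)[CH:3]=[CH2:7]>>CC[C@@:2]1(C)[S:1][O:8][CH2:7][C@H:3]1C(=O)OC`. As drawn, from left to right, this step is a 1,3-dipolar cycloaddition of a sulfine (a thiocarbonyl oxide) to an alkene.

Start with the sulfine `CC/[C:2](C)=[S+:1]/[O-:8]`. Its reacting chain runs C2, S1, O8. C2 is double-bonded to S1, and S1 holds O8 by a single bond. As drawn, S1 bears the formal positive charge and O8 the formal negative one. C2 has no hydrogen: it carries an ethyl group and a methyl group, and both stay on it through the step. S1 bears no group beyond C2 and O8, and O8 is a terminal atom.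

The alkene is `COC(=O)[CH:3]=[CH2:7]`. Its double bond is C3-C7. C3 carries one hydrogen and the methyl ester group, attached through the carbonyl carbon, so the ester stands directly on one end of the reacting double bond. C7 is a methylene end with two hydrogens and no other group.

Now put the two molecules side by side. The two ends of the chain meet the two ends of the double bond, and the labels say which meets which. C2-C3 forms, a new carbon-carbon bond between the carbon with the ethyl and methyl groups and the carbon with the ester group. O8-C7 forms, a new carbon-oxygen bond from the terminal oxygen to the methylene end. C2-S1 drops to a single bond. C3-C7 drops to a single bond. The calculation follows the endo form of the saddle point, with the ester carbonyl group s-trans to the C3-C7 double bond.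

The product is `CC[C@@:2]1(C)[S:1][O:8][CH2:7][C@H:3]1C(=O)OC`. Read around its ring: C2, S1, O8, C7, C3 and back to C2. That ring has five atoms, with sulfur and oxygen as neighbours, and the formal charges of the sulfine are gone. C2 now has four neighbours, none of them hydrogen: S1, C3, the ethyl group and the methyl group. C3 has C2, C7, the ester group and its hydrogen. C7 is a methylene group between O8 and C3. C2 and C3 are both drawn as stereocentres.

How far a bond has come means the share that it has made of its change in Wiberg bond order between the path's two ends; energies are electronic, at B3LYP-D3(BJ)/def2-SVP, in the gas phase, counted from the complex of the two partners. This step's barrier is 15.8 kcal/mol and its reaction energy -27.3 kcal/mol. The saddle point in numbers: C2-C3 2.40 Å (bond order 0.30) and O8-C7 1.91 Å (bond order 0.48). On the mean the two forming bonds have come 40% of their way at the saddle point; the 299 steps of its class computed alike show a median of 37%, eight of ten between 33% and 39%: this step lies at the upper edge of that span, within a point of its end. Of these steps the half with a reaction energy of -30.6 kcal/mol or under has its saddle points at a median of 36%, the other half at 38%: in this class the bonds have come less far at the saddle points of the more downhill steps; this step is of the less downhill half. Three classes computed alike, in the order of their median reaction energies, each with that median and with the median of how far the bonds have come at its saddle points: 3,848 steps of the kind a Diels-Alder reaction: -34.9 kcal/mol, 35%; this step's own class, 299 steps: -30.6 kcal/mol, 37%; 34 steps of the kind a [2+2] cycloreversion of a beta-lactam to an alkene and an isocyanate: +13.8 kcal/mol, 66%. Within 4 points of the median of this step's class: there lie eight of ten or more of its steps, and so much a next step of the class has to allow for; less far the more downhill that next step is. The def2-SVP basis is too small for the bonds of oxidised sulfur. With the geometries unchanged, a better level, ωB97M-V/def2-TZVP, gives this step a barrier of 23.8 kcal/mol and a reaction energy of -23.2 kcal/mol. At ωB97M-V/def2-TZVP the median reaction energy for this step's class would be about -27 kcal/mol in place of -30.6 kcal/mol.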